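The bonds to make and break come straight off the drawing: `c1ccc([C:8]#[N+:5][CH2-:1])cc1.Fc1ccccc1[C:4]#[CH:3]>>Fc1ccccc1[C:4]1=[CH:3][C:8](c2ccccc2)=[N:5][CH2:1]1`. The step drawn here, read from left to right, is a 1,3-dipolar cycloaddition of a nitrile ylide to an alkyne.

Start with what has to be made. C8-C3 forms and C1-C4 forms: two new carbon-carbon bonds, each joining one end of the ylide to one end of the alkyne. Nothing has to break outright. What gives way is part of the alkyne's triple bond and part of the ylide's: C3-C4 is a triple bond in `C#Cc1ccccc1F` and a double bond in `Fc1ccccc1C1=CC(c2ccccc2)=NC1`, and C8-N5 likewise goes from triple to double.

Now the partners, one at a time. The ylide, `c1ccc([C:8]#[N+:5][CH2-:1])cc1`, has three atoms that matter: C8, N5 and C1. C8 is the carbon that carries the phenyl ring, and it has no hydrogen on it. N5 stands between the two carbons and bears the formal positive charge as drawn. C1 is a methylene end, with two hydrogens and the formal negative charge. So one end of the ylide carries an aryl group and the other carries hydrogens alone.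

The alkyne, `Fc1ccccc1[C:4]#[CH:3]`, has two different ends as well. C3 is the terminal carbon and carries one hydrogen. C4 carries the aryl ring, a benzene ring with a fluorine on the carbon next to the one that bears C4. The fluorine stands on that ring and on neither of the alkyne carbons.

The labels fix which end meets which. The phenyl-bearing C8 joins the hydrogen-bearing C3, and the methylene carbon C1 joins the aryl-bearing C4.

The product holds all of this in one five-membered ring. In `Fc1ccccc1[C:4]1=[CH:3][C:8](c2ccccc2)=[N:5][CH2:1]1`, going round from C1, C1 is bonded to N5, N5 to C8, C8 to C3, C3 to C4, and C4 back to C1. The phenyl ring stays on C8 and the fluorophenyl ring on C4, with C3 between them. C3 keeps its hydrogen and C1 keeps both of its hydrogens. As drawn, the product carries no formal charges, and the ring's double bonds are C3-C4 and a carbon-nitrogen bond at C8.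

At B3LYP-D3(BJ)/def2-SVP in the gas phase: electronic energies, counted from the complex of the two partners; a bond's progress is the share made of its change in Wiberg bond order between the path's two ends. 8.9 kcal/mol is the barrier, -89.7 kcal/mol the reaction energy. The saddle point has C8-C3 at 2.32 Å (bond order 0.25) and C1-C4 at 2.68 Å (bond order 0.15). On the mean the two forming bonds have come 18% of their way at the saddle point; the 69 steps of its class computed alike show a median of 17%, eight of ten between 15% and 20%: this step lies inside that span. Cut in two at their median reaction energy, -89.7 kcal/mol, these steps part so: the more downhill half has its saddle points at a median of 16%, the other half at 19%: in this class the bonds have come less far at the saddle points of the more downhill steps; this step is of the more downhill half. Three classes, computed alike and ordered by their median reaction energies, each with that median and, behind it, the median of how far the bonds have come at its saddle points: this step's class, 69 steps: -89.7 kcal/mol, 17%; a 1,3-dipolar cycloaddition of a diazo compound to a thiocarbonyl group, 49 steps: -23.1 kcal/mol, 31%; an uncatalysed transfer of two hydrogens from an alcohol to a carbonyl group, 93 steps: +5.8 kcal/mol, 51%. Eight of ten or more of the steps of this step's class keep within 3 points of its median; allow for as much on a next step of the class; less far the more downhill that next step is.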